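`COC(=O)[c:4]1[n:7][n:8][cH:6][n:3][n:11]1.OC[C:5]#[CH:1]`

Which bonds have to be made and broken between C4, C6, C1 and C5? Take the labels from the drawing: `COC(=O)[c:4]1[n:7][n:8][cH:6][n:3][n:11]1.OC[C:5]#[CH:1]>>COC(=O)[C@:4]12[N:7]=[N:8][C@H:6]([N:3]=[N:11]1)[C:5](CO)=[CH:1]2`. The step drawn here, read from left to right, is a Diels-Alder reaction of an azine with an alkyne.

What do you have on the left? There are two molecules. The azine is a six-membered ring of four nitrogens and two carbons, running C4, N7, N8, C6, N3, N11; C4 carries a methyl ester group and C6 carries a hydrogen. The alkyne is a three-carbon alcohol: C1 carries a hydrogen, and C5 carries a hydroxymethyl group. What is new on the right? C4-C1 forms, and C6-C5 forms. And what is gone? No pair of atoms loses its bond outright, but the drawn orders change. C4-N7, C4-N11, N8-C6 and N3-C6 drop to single bonds, while N7-N8 and N11-N3 rise to double bonds. C1-C5, a triple bond in the alkyne, is a double bond in the product. What is that product? It is one bicyclic molecule with C4 and C6 as its bridgeheads, joined by three bridges of two atoms each. Both bridgeheads are drawn as stereocentres.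

A reaction energy is the difference between the separate, relaxed molecules of the two sides; one set of geometries, optimised at B3LYP-D3(BJ)/def2-SVP, serves both levels; the comparison is of electronic energies in the gas phase. At M06-2X/def2-TZVP this step's reaction energy is -43.6 kcal/mol; at ωB97M-V/def2-TZVP it is -46.5 kcal/mol; that is a shift of -2.9 kcal/mol. Within the class, over 182 counted steps, shifts run from -4.0 kcal/mol to -2.2 kcal/mol in eight cases of ten, with a median of -3.1 kcal/mol; this step is among those counted and lies inside that span. For a further step of this class, the reaction energy at ωB97M-V/def2-TZVP is estimated as the one at M06-2X/def2-TZVP less 3.1 kcal/mol, allowing 0.9 kcal/mol, as far as that span reaches from the median; what the margin covers is the shift's spread among the counted steps, not the error of either level. On this step: -43.6 kcal/mol less 3.1 kcal/mol gives -46.7 kcal/mol, where ωB97M-V/def2-TZVP gives -46.5 kcal/mol; the two values lie 0.2 kcal/mol apart, inside the margin; the rule aside, 2.9 kcal/mol separates the value at M06-2X/def2-TZVP from the value at ωB97M-V/def2-TZVP.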